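`Cl/[C:1](=[CH:9]\CCC[CH:8]=[CH2:7])[CH:2]=[CH2:5]`

Bonds first. Two bonds form, C9-C8 and C5-C7. On the drawn structures C9-C1 drops to a single bond, C2-C5 drops to a single bond and C8-C7 drops to a single bond, while C1-C2 rises to a double bond. The step as drawn, kept here for later: `Cl/[C:1](=[CH:9]\CCC[CH:8]=[CH2:7])[CH:2]=[CH2:5]>>Cl[C:1]1=[CH:2][CH2:5][CH2:7][C@@H:8]2CCC[C@H:9]21`. The step drawn here, read from left to right, is an intramolecular Diels-Alder reaction.

Reading the left side: C9, C1, C2 and C5 make up a run of four carbons, with double bonds at C9-C1 and C2-C5 and a single bond at C1-C2 between them. The chlorine sits on C1. C8 and C7 are the third double bond, at the end of the molecule, with C7 as the methylene end. A chain of three methylene groups links C9 to C8, so both reacting parts belong to one molecule. The atoms pair up like this: C9 with C8, C5 with C7.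

On the right side the chlorine is still on C1, now part of the C1-C2 double bond. C5 and C7 are joined methylene groups, and C8 and C9 are the ring-fusion carbons. The product `ClC1=CCC[C@@H]2CCC[C@@H]12` is drawn with a six-membered ring fused to a five-membered ring. The three methylene groups of the chain stay untouched in the drawing and make up the rest of the five-membered ring.

Conventions for these notes: what follows is electronic energy at B3LYP-D3(BJ)/def2-SVP in the gas phase, with each barrier counted from the minimum at the reactant end of the path, wherever nothing else is named. Bond orders are Wiberg bond orders in the IAO basis.

The ring fusion at the saddle point is trans. Where on the path does the transition state lie? 45% of the stretch of the path in which the bonds change lies before the transition state. At that point, look at C9-C8 and C5-C7, the two new bonds. 45% into the stretch of the path in which the bonds change, the electronic energy at B3LYP-D3(BJ)/def2-SVP in the gas phase stands at 20.9 kcal/mol above the minimum at the reactant end of the path; C9-C8 is 2.22 Å long (bond order 0.35), C5-C7 is 2.25 Å long (0.38). The calculation gives a barrier of 20.9 kcal/mol in electronic energy above the minimum at the reactant end of the path at B3LYP-D3(BJ)/def2-SVP in the gas phase. Next to it stands a barrier of 25.3 kcal/mol in electronic energy above the minimum at the reactant end of the path at ωB97M-V/def2-TZVP//B3LYP-D3(BJ)/def2-SVP in the gas phase.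

How far have the bond changes come at the transition state? Judged by how far the bond changes have come at the transition state, 36% on average (under 40% early, over 60% late), the transition state is early; the per cent of the stretch says where it lies on the way, which is another measure. Which of C5-C7 and C9-C8 has come further there? C5-C7 and C9-C8 are about equally far along at the transition state. Do those two bonds change together or one after the other along the path? Along the path C5-C7 and C9-C8 change together. The path has a single stage.

Then C9-C8 and C5-C7 once more, at one further point. 98% into the stretch of the path in which the bonds change, the electronic energy at B3LYP-D3(BJ)/def2-SVP in the gas phase stands at 20.3 kcal/mol below the minimum at the reactant end of the path; C9-C8 is 1.66 Å long (bond order 0.91), C5-C7 is 1.67 Å long (0.96). At 98% of that stretch the path is not yet at its end: the energy there lies 15.5 kcal/mol above the minimum at the product end of the path. The step has a reaction energy that comes to -35.8 kcal/mol in electronic energy between the minima at the two ends of the path at B3LYP-D3(BJ)/def2-SVP in the gas phase.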